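`C[O:9][NH:7]/[CH:4]=[CH:2]\[C-:3]=[NH2+:5]>>[H]/[N:7]=[CH:4]/[CH:2]=[C:3](\[O:9]C)[NH2:5]`

As drawn, the reactant is an open chain: a methoxy group on an amine nitrogen, a carbon-carbon double bond, and at the other end a carbon with a formal negative charge, doubly bonded to a positively charged amino nitrogen. The product carries the methoxy group on that end carbon and has an imine at the other end. C3-O9 forms and O9-N7 breaks.

Atom by atom, the IAO charge, at B3LYP-D3(BJ)/def2-SVP, in e at the reactant end of the path, then at the transition state, then at the product end: N5 -0.35, -0.39, -0.47; C3 -0.19, 0.02, 0.36; O9 -0.28, -0.31, -0.32; N7 -0.12, -0.23, -0.49; C4 0.01, -0.10, 0.04; C2 -0.25, -0.17, -0.35.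

C4 is the chain carbon with one hydrogen that is bonded to N7 and to C2. In the calculation, C4 is more negative at the transition state than at either end of the path: by 0.11 e than at the reactant end, by 0.14 e than at the product end.

N7 is the nitrogen that holds the methoxy oxygen in the reactant and stands as the imine nitrogen in the product. By the computed charges, the two largest shifts toward negative charge among the labelled atoms on the way to the transition state are C4's and N7's: 0.11 e and 0.11 e.

C3 is the carbon drawn with the formal negative charge, bonded to the amino nitrogen N5 and to C2. The charges show that on the way to the transition state C3 has become more positive by 0.21 e: the largest such shift among the labelled atoms.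

Bond by bond, the Wiberg order (IAO basis, at B3LYP-D3(BJ)/def2-SVP) at the reactant end of the path, the transition state, the product end: C3-O9 0.01, 0.41, 1.11; O9-N7 0.98, 0.59, 0.02; C3-N5 1.55, 1.46, 1.20; C4-N7 1.24, 1.33, 1.80; C2-C4 1.62, 1.48, 1.18. As drawn, C2-C3 also changes, from a single to a double bond, though it is not counted in the sums below.

O9 is the methoxy oxygen, bonded to N7 in the reactant and to C3 in the product. In the mode that belongs to the single imaginary frequency of 656i cm-1 at the transition state, O9-N7 has the largest share of the stretching of the two forming and breaking bonds: 69%.

The Wiberg orders of an atom's own changing bonds, summed at the reactant end of the path, then at the transition state, then at the product end: C4 (C4-N7 and C2-C4): 2.86, 2.81, 2.98, with a value at the transition state that is neither its lowest nor its highest by as much as 0.10; N7 (O9-N7 and C4-N7): 2.22, 1.92, 1.82, with a value at the transition state that is neither its lowest nor its highest by as much as 0.10; C3 (C3-O9 and C3-N5): 1.56, 1.87, 2.31, with a value at the transition state that is neither its lowest nor its highest by as much as 0.10.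

Of every 100 labelled atoms, in the steps computed for this set as this one was, that have two or more changing bonds and are more negative at the transition state than at either end of the path, the sum of these bonds' orders is lowest at the transition state, by 0.10 or more against both ends, in 95, neither lowest nor highest by that much in 5, and highest in 0; C4 is one of the 5 in which it is neither.

For the passage of the methoxy group from N7 to C3 the calculation gives a barrier of 36.6 kcal/mol in electronic energy above the minimum at the reactant end of the path at ωB97M-V/def2-TZVP//B3LYP-D3(BJ)/def2-SVP in the gas phase.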